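Question: in `C[C:7](C)=[S+:8][O-:5].COC(=O)[C:1](OC(C)=O)=[CH2:9]>>COC(=O)[C@:1]1(OC(C)=O)[O:5][S:8][C:7](C)(C)[CH2:9]1`, which bonds have to be made between the labelled atoms, what stands at each reacting atom, and what barrier does the calculation give this step at two levels of theory, with what allowance for a next step of its class?

The step drawn here, read from left to right, is a 1,3-dipolar cycloaddition of a sulfine (a thiocarbonyl oxide) to an alkene.

The bonds to be made are C7-C9 and O5-C1. No bond is lost outright in the drawing. C7-S8 drops to a single bond, and C9-C1 drops to a single bond. S8-O5 is drawn single on both sides of the arrow.

One partner is the sulfine, a chain of three atoms running C7, S8, O5. C7 carries two methyl groups and its double bond to S8. S8 carries the formal positive charge. O5, at the end of the chain, carries the formal negative charge and is bonded to S8 alone.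

The other partner is a terminal alkene with its double bond between C1 and C9. C9 is the methylene end, with two hydrogens and no other substituent. C1 carries two groups: an acetoxy group, attached through its oxygen, and a methyl ester group, attached through its carbonyl carbon.

The two ends of the sulfine chain meet the two ends of the alkene: the methylene end bonds to the carbon that bears the two methyl groups, and the carbon that bears the acetoxy and ester groups bonds to the oxygen. S8 gains no bond to either alkene carbon.

The product holds a new five-membered ring of C1, O5, S8, C7 and C9, with its formal charges gone. C1 is now a drawn stereocentre that keeps both its groups, and C7 keeps its two methyl groups.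

Counted from the separated molecules: electronic energies, gas phase, geometries from B3LYP-D3(BJ)/def2-SVP throughout.

This step's barrier is 5.9 kcal/mol at B3LYP-D3(BJ)/def2-SVP and 18.7 kcal/mol at ωB97M-V/def2-TZVP: it moves by +12.8 kcal/mol.

In its class, 423 steps computed alike, the same change comes to +11.7 kcal/mol in the median and to between +10.7 kcal/mol and +12.6 kcal/mol in eight of ten: this step lies over the upper end of that span.

A next step of this class computed alike: its barrier at B3LYP-D3(BJ)/def2-SVP plus the class's median, give or take 1.0 kcal/mol, is what to expect at ωB97M-V/def2-TZVP: it held in eight of ten or more of these steps.

Held against this step: the sum, 17.6 kcal/mol, lies 1.1 kcal/mol from the barrier at ωB97M-V/def2-TZVP, 18.7 kcal/mol: outside the allowance.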